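Take the step as drawn: `FC(F)(F)[C@@H:3]([CH2:4][CH:8]=[CH2:7])[C:1](F)=[CH2:9]>>FC(F)(F)/[CH:3]=[C:1](/F)[CH2:9][CH2:7][CH:8]=[CH2:4]`. C3 carries the trifluoromethyl group and a hydrogen. C1, joined to C3, carries a fluorine and is double-bonded to the methylene end C9. C4 is a methylene joined to C8, and C8 is double-bonded to C7. What has to change? C7-C9 forms and C4-C3 breaks. C8-C4 and C3-C1 each rise to a double bond, while C7-C8 and C1-C9 each drop to a single bond. The step drawn here, read from left to right, is a Cope rearrangement. In the calculation the six reacting atoms form a ring, a chair at the saddle point.

What could be said before any number? The forecaster reasoned from the unsubstituted parent and judged that the substituents should lower the barrier somewhat. It reasoned that the trifluoromethyl group should weaken the breaking bond and might stabilize radical character at C3. The forecaster expected the step to run downhill. It reasoned that a trisubstituted alkene in place of a disubstituted one should favour the product. It thought that the trifluoromethyl group on an alkene carbon should cost something against that.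

How high is the climb, and from what zero? To fix the terms, unless something else is named, barriers are counted from the reactant at its lowest located minimum and given in electronic energy, in the gas phase, at ωB97M-V/def2-TZVP//B3LYP-D3(BJ)/def2-SVP. The calculation arrives at a 37.1 kcal/mol barrier at ωB97M-V/def2-TZVP//B3LYP-D3(BJ)/def2-SVP in the gas phase, in electronic energy, above the reactant at its lowest located minimum. The blind forecast of 31.0 kcal/mol for the barrier in electronic energy above the reactant at its lowest located minimum at ωB97M-V/def2-TZVP//B3LYP-D3(BJ)/def2-SVP in the gas phase came out 6.1 kcal/mol too low.

What does the bare electronic figure leave out? The zero-point motion comes in with a 36.3 kcal/mol barrier at ωB97M-V/def2-TZVP//B3LYP-D3(BJ)/def2-SVP in the gas phase, in electronic energy with zero-point energy, above the reactant at its lowest located minimum. The next question is answered by a 35.5 kcal/mol barrier at ωB97M-V/def2-TZVP//B3LYP-D3(BJ)/def2-SVP in the gas phase, in enthalpy, above the reactant at its lowest located minimum. The free energy of activation is the difference in free energy between the saddle point and the reactant minimum, the quantity that enters the rate of the step. Its harmonic form appears as a 38.2 kcal/mol barrier at ωB97M-V/def2-TZVP//B3LYP-D3(BJ)/def2-SVP in the gas phase, in free energy (harmonic, 1 atm), above the reactant at its lowest located minimum. Changing the standard state brings a 38.2 kcal/mol barrier at ωB97M-V/def2-TZVP//B3LYP-D3(BJ)/def2-SVP in the gas phase, in free energy (harmonic, 1 M), above the reactant at its lowest located minimum. Do the low modes matter? Their treatment brings a 37.2 kcal/mol barrier at ωB97M-V/def2-TZVP//B3LYP-D3(BJ)/def2-SVP in the gas phase, in free energy (low modes after Grimme, 1 atm), above the reactant at its lowest located minimum. With the other standard state the value stands at a 37.2 kcal/mol barrier at ωB97M-V/def2-TZVP//B3LYP-D3(BJ)/def2-SVP in the gas phase, in free energy (low modes after Grimme, 1 M), above the reactant at its lowest located minimum.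

Does the answer hang on the level of theory? One set of structures, the saddle point and the minima on both sides as optimised at B3LYP-D3(BJ)/def2-SVP, gives a barrier in electronic energy above the reactant at its lowest located minimum in the gas phase of 31.2 kcal/mol at B3LYP-D3(BJ)/def2-SVP, 34.7 kcal/mol at M06-2X/6-31G(d), 36.4 kcal/mol at ωB97X-D/6-311+G(d,p), 37.0 kcal/mol at ωB97X-D/def2-TZVP and 37.1 kcal/mol at ωB97M-V/def2-TZVP. Each of these can be set against the level that made the geometries. To begin, with B3LYP-D3(BJ)/def2-SVP as the reference, M06-2X/6-31G(d)//B3LYP-D3(BJ)/def2-SVP gives a barrier, counted from the reactant at its lowest located minimum, that is 3.5 kcal/mol higher, in electronic energy in the gas phase. Then, with B3LYP-D3(BJ)/def2-SVP as the reference, ωB97X-D/6-311+G(d,p)//B3LYP-D3(BJ)/def2-SVP gives a barrier, counted from the reactant at its lowest located minimum, that is 5.2 kcal/mol higher, in electronic energy in the gas phase. Finally, with B3LYP-D3(BJ)/def2-SVP as the reference, ωB97X-D/def2-TZVP//B3LYP-D3(BJ)/def2-SVP gives a barrier, counted from the reactant at its lowest located minimum, that is 5.8 kcal/mol higher, in electronic energy in the gas phase.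

Where does the step lead? The step shows a reaction energy of -0.1 kcal/mol at ωB97M-V/def2-TZVP//B3LYP-D3(BJ)/def2-SVP in the gas phase, in electronic energy, between the minima at the two ends of the path. The same step shows a reaction energy of -0.1 kcal/mol at ωB97M-V/def2-TZVP//B3LYP-D3(BJ)/def2-SVP in the gas phase, in electronic energy, between the reactant and the product, each at its lowest located minimum. The calculation also has a reaction energy of -0.2 kcal/mol at B3LYP-D3(BJ)/def2-SVP in the gas phase, in electronic energy, between the minima at the two ends of the path. The blind forecast of -5.0 kcal/mol for the reaction energy in electronic energy between the reactant and the product, each at its lowest located minimum at ωB97M-V/def2-TZVP//B3LYP-D3(BJ)/def2-SVP in the gas phase came out 4.9 kcal/mol too low.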